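Here is the drawing, and keep it in view: `CC/[CH:3]=[S+:7]/[O-:5].CC(=O)[C:2]#[CH:4]>>CC[C@@H:3]1[S:7][O:5][CH:4]=[C:2]1C(C)=O`. The forecaster pictured a three-atom dipole running from C3 through S7 to O5 and set against the triple bond C2-C4. The step drawn here, read from left to right, is a 1,3-dipolar cycloaddition of a sulfine (a thiocarbonyl oxide) to an alkyne. Partner A is `CC/[CH:3]=[S+:7]/[O-:5]`, which bears C3, O5 and S7, and partner B is `[CH:4]#[C:2]C(C)=O`, which bears C2 and C4. Read the labels and you can see what has to happen: C3-C2 forms, O5-C4 forms, and a ring of five atoms closes through C3, S7, O5, C4 and C2. C3 carries the ethyl group, and C2 carries the acetyl group.

What would each end of the dipole do? The forecaster reasoned that C3 should be the nucleophilic end, which is probably a mistake, since in a sulfine that end is usually taken to be the oxygen. It thought that C4 should be the electrophilic site of the triple bond. Now look at the drawing again: C3 meets C2, and O5 meets C4. From its premise about C3, the forecaster argued that the polarity of the two partners would fail to line up in one direction, and that each terminus would have a reason to lead. The forecaster concluded that this mismatch should give a balanced, central transition state.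

How long should the two new bonds be at that point? The forecaster reasoned that carbon-carbon bonding should be stronger at long range, and that lone-pair repulsion should hold the oxygen end back. Both new bonds would stand short of full bonding and yet be clearly engaged. The forecaster expected C3-C2 to be the shorter of the two contacts.

And the height of the climb? The forecaster judged that alkynes should be reluctant partners, and that the sulfine should be only a modest dipole. The acetyl group on C2 would lower the barrier by activating the triple bond. That guess would be counted from the preformed complex of the two partners.

Now you can turn to the calculation. Take the convention in hand: energies are given in electronic energy at ωB97M-V/def2-TZVP//B3LYP-D3(BJ)/def2-SVP in the gas phase, unless something else is named, and a barrier is counted from the complex of the two partners. One energy to note is a barrier in electronic energy above the separated molecules at B3LYP-D3(BJ)/def2-SVP in the gas phase that comes to 4.4 kcal/mol. The main figure is a barrier in electronic energy above the complex of the two partners at ωB97M-V/def2-TZVP//B3LYP-D3(BJ)/def2-SVP in the gas phase that comes to 22.0 kcal/mol. The blind forecast of 22.0 kcal/mol for the barrier in electronic energy above the complex of the two partners at ωB97M-V/def2-TZVP//B3LYP-D3(BJ)/def2-SVP in the gas phase was exactly right, which counts as a hit.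

What does each partner pay to reach the saddle point? The electronic distortion energy of partner A at B3LYP-D3(BJ)/def2-SVP in the gas phase, 9.7 kcal/mol, and that of partner B, 9.0 kcal/mol, are about the same. Working against that cost is an electronic interaction energy of -14.2 kcal/mol between the two distorted partners at the transition state at B3LYP-D3(BJ)/def2-SVP in the gas phase. What about the frontier orbitals of the two partners? The gap from the HOMO of partner B to the LUMO of partner A at B3LYP-D3(BJ)/def2-SVP, 5.4 eV, is larger than the gap from the HOMO of partner A to the LUMO of partner B at B3LYP-D3(BJ)/def2-SVP, 4.9 eV.

Next, the geometry. How far apart are the reacting atoms at the saddle point? The optimised structure has a C3-C2 distance of 2.42 Å at the transition state. The forecast of 2.25 Å for C3-C2 was 0.17 Å too short. For the other contact, the same structure has an O5-C4 distance of 1.89 Å. The forecast of 2.35 Å for O5-C4 was 0.46 Å too long. The ring at the end of the path has a C3-C2 distance of 1.52 Å at the product end of the path and an O5-C4 distance of 1.33 Å.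

How far have the bonds come? For this part, bond orders are Wiberg bond orders in the IAO basis and charges are IAO charges, at B3LYP-D3(BJ)/def2-SVP. The bond order of O5-C4 at the transition state, 0.44, is larger than that of C3-C2, 0.24. Among the bonds already present in the partners, the saddle point has a C3-S7 bond order of 1.42 at the transition state, a C2-C4 bond order of 2.38 and an S7-O5 bond order of 1.09. Where does the charge stand there? Partner A has given up 0.10 e of charge at the transition state, and partner B has taken up 0.10 e of charge at the transition state. C3-C2 stands at 24% of its change in bond order at the transition state, and O5-C4 stands at 37% of its change in bond order. The two forming bonds have made 31% of their change in bond order on average. As to the look of the saddle point, the blind forecast that the transition state would be central does not hold: the saddle point is early.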